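Chloro member: `Cl[C:10]([CH:6]=[C:4]=[O:5])=[O:3].Cl[C:1]#[CH:7]>>Cl[c:10]1[cH:6][c:4](=[O:5])[cH:7][c:1](Cl)[o:3]1`. Trimethylsilyl member: `Cl[C:10]([CH:6]=[C:4]=[O:5])=[O:3].C[Si](C)(C)[C:1]#[CH:7]>>C[Si](C)(C)[c:1]1[o:3][c:10](Cl)[cH:6][c:4](=[O:5])[cH:7]1`.

One class holds both reactions shown: taken from left to right as drawn, either one is a [4+2] cycloaddition of an alpha-oxoketene with an alkyne to a 4H-pyran-4-one.

The single change between the two structures: the group on C1 is a chlorine atom in the chloro member and a trimethylsilyl group in the trimethylsilyl member. Left-hand side of each reaction: two separate molecules. One is the alpha-oxoketene, identical in both members: C10 carries chlorine and a double bond to O3, C6 links C10 to C4, and C4 has double bonds to C6 and O5. The other is a terminal alkyne, with C1 triple-bonded to C7. Right-hand side: one molecule, a pyranone with the six-membered ring C10, C6, C4, C7, C1, O3, and O5 outside the ring on C4. New on the right, in both members: O3-C1 and C4-C7, and these two bonds close the ring. Nothing is gone outright: every pair of atoms bonded on the left is still bonded on the right. O3-C10 drops to a single bond, C6-C4 drops to a single bond, C1-C7 drops to a double bond, and C10-C6 rises to a double bond. Where the changed group sits: directly on C1 on both sides, so on an atom whose bonds change. On the left, C1 is the alkyne carbon next to C7. On the right, it is the ring carbon next to O3 and C7.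

At neither level is a structure relaxed again: reactants and products stand as optimised at B3LYP-D3(BJ)/def2-SVP; neither the kind of energy nor the medium changes: each number is an electronic reaction energy in the gas phase; which member has the lower, that is the more negative, reaction energy is said only for differences above 1.0 kcal/mol; both reaction energies are defined alike: the difference between the separate, relaxed molecules of the two sides, with the left-hand side subtracted.

The chloro member's reaction energy at M06-2X/def2-TZVP amounts to -50.6 kcal/mol, the trimethylsilyl member's to -39.7 kcal/mol; the difference comes to 10.9 kcal/mol, and the lower value belongs to the chloro member.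

At ωB97M-V/def2-TZVP the reaction energy of the chloro member is -51.1 kcal/mol and that of the trimethylsilyl member -39.3 kcal/mol: the chloro member is lower in reaction energy by 11.8 kcal/mol.

The trimethylsilyl member's reaction energy less the chloro member's equals the energy of an exchange on paper, in which the trimethylsilyl member's reaction runs forwards and the chloro member's backwards.

The chloro member's reaction energy shifts by -0.5 kcal/mol between M06-2X/def2-TZVP and ωB97M-V/def2-TZVP; the trimethylsilyl member's shifts by +0.4 kcal/mol; the difference was +10.9 kcal/mol and becomes +11.8 kcal/mol: a change of 0.9 kcal/mol.

For 333 pairs from 229 reactions of the class, one reaction energy shifts by 0.5 kcal/mol and a pair's difference by 0.3 kcal/mol (median sizes); in eight pairs out of ten the difference changes by 0.6 kcal/mol at most; for the 214 pairs that can be ranked at M06-2X/def2-TZVP, the ranking at ωB97M-V/def2-TZVP is the same in 202, reversed in none and too close to call in 12; this pair was itself counted.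

If a further pair from the class is to be judged, the difference at ωB97M-V/def2-TZVP can be put equal to the one at M06-2X/def2-TZVP, a rule that is off by 0.6 kcal/mol or less eight times out of ten; of the 214 ranked pairs the ranking survives in 202; the 0.3 kcal/mol of a difference compares with 0.5 kcal/mol for a reaction energy on its own: larger, though not double; the 0.6 kcal/mol reflects how the differences scatter, not how accurate either level is.

The rule, applied to this pair, misses by 0.9 kcal/mol, outside the 0.6 kcal/mol allowed; at M06-2X/def2-TZVP as at ωB97M-V/def2-TZVP, the lower reaction energy belongs to the chloro member.

How often such an estimate holds was counted on some computed cases of the class; for further cases it may hold less often.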